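Question: in the step `C[C:8](=[O:3])[C-:5](C)[N+:1]#[C:4]c1ccccc1F>>C[c:8]1[o:3][c:4](-c2ccccc2F)[n:1][c:5]1C`, which bonds change, where does the transition state lie, and how high is the barrier?

Answer: C4-O3 is the one bond that has to be made, and no bond is drawn as broken. As drawn, from left to right, this step is a ring closure of a C-acyl nitrile ylide to an oxazole. In the reactant, N1 carries the formal plus charge and is triply bonded to C4, which bears the fluorinated phenyl ring. The fluorine stands on the ring position next to the carbon joined to C4. C5 carries the formal minus charge and a methyl group, and it links N1 to C8. C8 bears the other methyl group and is doubly bonded to O3. The product is drawn with a five-membered ring of one oxygen, one nitrogen and three carbons. O3 and C4 are the two ends of the chain that closes. In the drawn product, C8-O3 drops to a single bond and C5-C8 gains double-bond character, while C4-N1 is no longer a triple bond.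

How far apart do O3 and C4 stand at the transition state? The optimised saddle point has C4-O3 at 2.52 Å at the transition state, to be set beside C4-O3 at 1.37 Å at the product end of the path. The charges are IAO charges and the bond orders are of Wiberg's kind, in the IAO basis, at B3LYP-D3(BJ)/def2-SVP. How much of the new bond exists at the saddle point? The calculation finds a bond order of 0.15 for C4-O3 at the transition state, and C4-O3 has made 9% of its change in bond order. What has become of the other bonds of the closing ring? The same structure has a bond order of 1.19 for C5-C8, a bond order of 2.20 for C4-N1 and a bond order of 1.63 for C8-O3.

What charge do the two ends of the new bond carry on the way there? For C4 the calculation has 0.09 e on C4 at the reactant end of the path and 0.20 e on C4 at the transition state. For O3 the corresponding pair is -0.47 e on O3 at the reactant end of the path and -0.49 e on O3 at the transition state.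

Where between reactant and product does the transition state lie? The saddle point is early.

How high is the climb, and where does the step end? Energies are given in electronic energy at ωB97M-V/def2-TZVP//B3LYP-D3(BJ)/def2-SVP in the gas phase and a barrier is counted from the reactant at its lowest located minimum, unless something else is named. In the calculation this step has a barrier that comes to 4.3 kcal/mol in electronic energy above the reactant at its lowest located minimum at ωB97M-V/def2-TZVP//B3LYP-D3(BJ)/def2-SVP in the gas phase. The computed path ends with a -48.6 kcal/mol reaction energy in electronic energy between the reactant and the product, each at its lowest located minimum at ωB97M-V/def2-TZVP//B3LYP-D3(BJ)/def2-SVP in the gas phase.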